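What can be read off the structures before any calculation enters? In `C[CH:5]=[C:1]=O` a methyl group sits on C5, and C5 is joined by a double bond to C1, a carbon that also carries a doubly bonded oxygen. In `CO[CH:8]=[C:2]=O` a methoxy group sits on C8, and C8 is joined by a double bond to C2, again a carbon that also carries a doubly bonded oxygen. So each partner offers one end carbon with a substituent and one central carbon bonded to oxygen. The drawn product `CO[C@H:8]1[C:2](=O)[C@H:5](C)[C:1]1=O` holds a four-membered ring with its two carbonyl groups across from each other. Which atoms have to be joined to reach it? C5-C2 forms and C1-C8 forms, while C5-C1 drops to a single bond and C8-C2 drops to a single bond. In the ring the methyl-bearing C5 stands between C1 and C2, and the methoxy-bearing C8 stands between the same two carbons. The step drawn here, read from left to right, is a [2+2] cycloaddition of two ketenes to a cyclobutane-1,3-dione.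

What might be expected with only the drawing at hand? The forecaster reasoned, mistakenly, that the methoxy group would make C8 the most nucleophilic carbon of the pair; such a group in fact pushes π density toward the far carbon of a double bond, not onto the carbon that bears it. On that mistaken premise, the forecaster thought that the methyl group would do much less for C5. It reasoned that C1 would be the better electrophile, and that C2 would be weakened by the methoxy group next to it, which is probably mistaken too, since a ketene's in-plane acceptor orbital feels that group's inductive pull more than its π donation. On the forecaster's premises, the path should then begin with C8 reaching toward C1. The forecaster expected charge to build up as this first contact tightened. C5 was thought to swing in only afterwards and close onto C2. The forecaster concluded that C1-C8 would change before C5-C2. The forecaster pictured a path in two stages. The forecaster judged that the transition state would be central. The forecaster reasoned that two double bonds would have to be twisted on the way, and it guessed a value for the barrier above the complex of the two partners.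

Which links of that chain can be checked against a number? To check any of them, two things have to be known: the state of each changing bond and an energy scale. By bond order is meant the Wiberg bond order in the IAO basis. Unless something else is named, an energy here is an electronic energy at B3LYP-D3(BJ)/def2-SVP in the gas phase, and a barrier is counted from the complex of the two partners.

Where do the atoms stand near the beginning of the stretch in which the bonds change? The pairs to look at are C5 with C2 and C1 with C8. 1% into the stretch of the path in which the bonds change, the electronic energy at B3LYP-D3(BJ)/def2-SVP in the gas phase stands at 3.9 kcal/mol above the complex of the two partners; C5-C2 is 2.49 Å long (bond order 0.10), C1-C8 is 3.05 Å long (0.01).

Next, where along that stretch does the energy reach its top? The transition state comes at 22% of the stretch of the path in which the bonds change. What do the same two atom pairs look like at that place? 22% into the stretch of the path in which the bonds change, the electronic energy at B3LYP-D3(BJ)/def2-SVP in the gas phase stands at 8.0 kcal/mol above the complex of the two partners; C5-C2 is 1.91 Å long (bond order 0.46), C1-C8 is 2.84 Å long (0.06). Which of the two has come further there? C5-C2 is further along than C1-C8 at the transition state. The blind forecast that the transition state would be central does not hold: judged by how far the bond changes have come, the transition state is early.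

How high does that top stand, and what does a second level of theory give for it? The calculation gives a barrier of 8.0 kcal/mol in electronic energy above the complex of the two partners at B3LYP-D3(BJ)/def2-SVP in the gas phase. Beside it stands a barrier of 11.4 kcal/mol in electronic energy above the complex of the two partners at ωB97M-V/def2-TZVP//B3LYP-D3(BJ)/def2-SVP in the gas phase. On the height, the blind forecast of 22.0 kcal/mol for the barrier in electronic energy above the complex of the two partners at B3LYP-D3(BJ)/def2-SVP in the gas phase lies 14.0 kcal/mol over the calculated value.

Do the two new bonds change at one moment, or one after the other? A single point of the path cannot settle that, and what has to be known is where each bond stands in its own change. C5-C2 reaches half of its change at 23% of the stretch of the path in which the bonds change. C1-C8 reaches half of its change at 62% of that stretch. The sequence is the next matter: the blind forecast that C1-C8 would change before C5-C2 along the path does not hold: along the path C5-C2 changes before C1-C8. The forecast that the path would run in two stages does not hold: along the path the bonds change in one stage.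

One more look at the atoms remains. Beyond the transition state, where do the pairs C5 with C2 and C1 with C8 stand, and what is the energy there? 75% into the stretch of the path in which the bonds change, the electronic energy at B3LYP-D3(BJ)/def2-SVP in the gas phase stands at 8.7 kcal/mol below the complex of the two partners; C5-C2 is 1.56 Å long (bond order 0.89), C1-C8 is 1.98 Å long (0.58). The point at 75% of that stretch is not the path's end: its energy stands 23.0 kcal/mol above the minimum at the product end of the path. The calculation gives a reaction energy in electronic energy between the minima at the two ends of the path at B3LYP-D3(BJ)/def2-SVP in the gas phase that comes to -31.7 kcal/mol.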